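In `C[N+:1](C)([CH2-:8])[CH2:9][CH:2](C)C>>C[N:1](C)[CH3:8].C[C:2](C)=[CH2:9]` the bonds to be made and broken are H2-C8, which forms, and H2-C2 and C9-N1, which break. As drawn, from left to right, this step is an alpha',beta elimination of a free ammonium ylide over five centres, the ylide carbon taking the beta hydrogen, giving an alkene and a tertiary amine. The reactant `[CH2-:8][N+:1](C)(C)[CH2:9][CH:2](C)C` is a single molecule, neutral overall, with two formal charges: positive on N1 and negative on C8. N1 bears four carbon substituents: two methyl groups, the methylene carbon C8 and the methylene carbon C9. C9 links N1 to C2, a tertiary carbon that carries two methyl groups and H2. The reacting atoms form the chain C8, N1, C9, C2, H2, and the new bond joins the two ends of that chain. In the amine `C[N:1](C)[CH3:8]`, C8 is a methyl carbon holding the former H2, and the uncharged N1 bears three methyl groups. In the alkene `[CH2:9]=[C:2](C)C`, C2-C9 rises to a double bond, and C9 is a terminal methylene carbon. In the steps of this class one molecule passes through the saddle point; either barrier is a height above the reactant at its lowest located minimum; energies, harmonic frequencies and geometries are from B3LYP-D3(BJ)/def2-SVP, the gas ideal, 1 atm, 298.15 K. To reach a free energy of activation the electronic barrier is corrected for zero-point energy, for thermal enthalpy and, through minus the temperature times its change, for entropy. A barrier of 3.2 kcal/mol in free energy stands beside this step's electronic barrier of 5.2 kcal/mol: the correction is -2.0 kcal/mol. One molecule keeps its translation and nearly all its rotation: the entropy term alone comes to -0.3 kcal/mol. With 35 of the class's steps counted the median correction is -2.9 kcal/mol; four in five range from -4.2 kcal/mol to -1.5 kcal/mol; the step told here lies inside that range. On a further step of the class take 2.9 kcal/mol off the electronic barrier and keep a margin of 1.4 kcal/mol: that held in at least four of five counted steps. Here: 2.3 kcal/mol with the median correction, 3.2 kcal/mol by the calculation: 0.9 kcal/mol apart, inside the margin.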